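The forecaster could see the two drawn structures, the list of bonds that change, the method and the medium; it could see no energy, no length and no bond order. The reactant `C[C:3](C)=[CH:8][NH:9][C:4](=O)O` has the carboxyl carbon C4 bonded to N9, and N9 is bonded to C8, which is doubly bonded to C3, the carbon that carries the two methyl groups. In the product `[H]/[N:9]=[CH:8]/[C:3](C)(C)[C:4](=O)O` the acid group stands on C3. Going from one drawing to the other, C4-C3 forms and N9-C4 breaks. N9-C8 rises to a double bond and C3-C8 drops to a single bond. The four reacting atoms C3, C8, N9 and C4 close a ring of four atoms at the transition state.

The forecaster reasoned that a shift across four centres would be thermally unfavourable and would carry a high barrier. It reasoned that the migrating carbon could find help for the migration only through its carbonyl group. The forecaster thought that C3 would supply the nucleophilic push, and it thought that building a quaternary centre there would cost something. For the geometry, the new bond was expected to be still stretched, and the breaking bond was expected to be a little shorter than the new one. The forecaster argued that an energetically unfavourable step should push the transition state toward the product side. It reasoned that bond making and bond breaking inside one tight ring would keep the two in balance, so the position guessed was central.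

Geometry comes before energy. At the optimised saddle point the new contact is found as C4-C3 measuring 2.02 Å at the transition state, and next to it stands C4-C3 measuring 1.53 Å at the product end of the path. The blind forecast of 2.05 Å for C4-C3 at the transition state came out 0.03 Å too long, which counts as a hit. The bond that must go starts as N9-C4 measuring 1.37 Å at the reactant end of the path and appears at the saddle point as N9-C4 measuring 1.53 Å at the transition state. On this second distance, the forecast of 1.95 Å for N9-C4 came out 0.42 Å too long.

The vibration that carries the molecule over the saddle point has a single imaginary frequency of 655i cm-1, and within it C4-C3 makes up 81% of the stretching of the two forming and breaking bonds in the imaginary mode. The path itself is simple: the path runs in one stage.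

How far has each bond come? For what follows, the bond orders are of Wiberg's kind, in the IAO basis and the charges are IAO charges, at B3LYP-D3(BJ)/def2-SVP. According to the calculation, C4-C3 has made 46% of its change in bond order at the transition state, while N9-C4 has made 31% of its change in bond order. Across the pair, on average the two forming and breaking bonds stand at 39% of their change in bond order. As to where the saddle point lies along the path, the blind forecast that the transition state would be central does not hold: this is an early transition state.

The height remains. By convention, energies are given in electronic energy at ωB97M-V/def2-TZVP//B3LYP-D3(BJ)/def2-SVP in the gas phase, unless something else is named, and a barrier is counted from the minimum at the reactant end of the path. The two minima are separated by a reaction energy in electronic energy between the minima at the two ends of the path at ωB97M-V/def2-TZVP//B3LYP-D3(BJ)/def2-SVP in the gas phase that comes to 7.7 kcal/mol. The climb to the four-membered saddle point comes out as a barrier of 69.5 kcal/mol in electronic energy above the minimum at the reactant end of the path at ωB97M-V/def2-TZVP//B3LYP-D3(BJ)/def2-SVP in the gas phase. The blind forecast of 48.0 kcal/mol for the barrier in electronic energy above the minimum at the reactant end of the path at ωB97M-V/def2-TZVP//B3LYP-D3(BJ)/def2-SVP in the gas phase came out 21.5 kcal/mol too low.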